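Hydrogen member: `C[C@@:1]12CC[C@@H:9]([N:3]=[N:6]1)[N:7]=[N:2]2>>C[C:1]1=[N:6][N:3]=[CH:9]CC1.[N:7]#[N:2]`

Phenylthio member: `C[C@:1]12C[C@H](Sc3ccccc3)[C@H:9]([N:3]=[N:6]1)[N:7]=[N:2]2>>C[C:1]1=[N:6][N:3]=[CH:9][C@@H](Sc2ccccc2)C1.[N:7]#[N:2]`

Read from left to right, both reactions drawn here are of one class: each is a retro-Diels-Alder loss of dinitrogen from the bridged adduct of an azine and an alkene or allene.

Same in the hydrogen member and the phenylthio member: the reactant is a bicyclic cage with two bridgehead carbons, C1 and C9. C1 carries a methyl group, C9 a hydrogen. Three two-atom bridges join them. One runs through N6 and N3, which are double-bonded to each other. A second runs through N2 and N7, also double-bonded to each other. The third is a two-carbon chain.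

Two bonds break, C1-N2 and N7-C9, and no bond joins atoms that were apart. That releases N2 and N7 as dinitrogen, the double bond between them becoming a triple bond. In the remaining ring, C1-N6 rises to a double bond, C9-N3 rises to a double bond and N3-N6 drops to a single bond. The products are dinitrogen and a six-membered ring made of C1, N6, N3, C9 and the two chain carbons.

Now the one change. In the hydrogen member both chain carbons are methylene groups. In the phenylthio member the chain carbon bonded to C1 is still a methylene group, while the chain carbon bonded to C9 carries a phenylthio group, attached through sulfur, in place of one hydrogen. The group therefore sits next to a reacting atom, on a carbon whose own ring bonds all stay, and it is still there in the ring product.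

The zero of both barriers is the reactant at its lowest located minimum; one set of geometries, from B3LYP-D3(BJ)/def2-SVP, serves both levels; no lower barrier is named where the two lie within 1.0 kcal/mol; every barrier below is an electronic energy in the gas phase.

At B3LYP-D3(BJ)/def2-SVP the calculation gives 9.8 kcal/mol for the hydrogen member and 8.4 kcal/mol for the phenylthio member: the two lie 1.4 kcal/mol apart, and the phenylthio member has the lower barrier.

The hydrogen member's barrier stands at 8.6 kcal/mol and the phenylthio member's at 7.2 kcal/mol at B3LYP-D3(BJ)/def2-TZVP, a gap of 1.4 kcal/mol with the phenylthio member as the lower.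

From B3LYP-D3(BJ)/def2-SVP to B3LYP-D3(BJ)/def2-TZVP the hydrogen member's barrier moves by -1.2 kcal/mol and the phenylthio member's by -1.2 kcal/mol: taken as the phenylthio member's barrier less the hydrogen member's, the gap is -1.4 kcal/mol before the change and after, the same to the tenth.

With 416 pairs of 385 reactions of this class counted, 1.3 kcal/mol is the median size of a barrier's move and 0.1 kcal/mol that of a gap's; eight of ten gaps move by 0.3 kcal/mol or less; where the gap is called at B3LYP-D3(BJ)/def2-SVP, in 71 pairs, the order holds at B3LYP-D3(BJ)/def2-TZVP in 55, turns in none and is too close to call in 16; this pair is among those counted.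

Should a further pair of this class come up, what the gap is at B3LYP-D3(BJ)/def2-SVP serves as the estimate at B3LYP-D3(BJ)/def2-TZVP, and eight of ten stay within 0.3 kcal/mol of that; against a gap's 0.1 kcal/mol, a barrier's own median move is 1.3 kcal/mol: twice as much or more; these numbers are on the change of level alone, not on how true either level is.

This pair's gap moves by 0.0 kcal/mol, within the allowance of 0.3 kcal/mol; the pair's order holds: the phenylthio member has the lower barrier at B3LYP-D3(BJ)/def2-SVP and at B3LYP-D3(BJ)/def2-TZVP.

How often such an estimate holds was counted on some computed cases of the class; for further cases it may hold less often.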